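Student: When this alkyne meets this azide, what is the barrier, and how long are the forming bonds at the transition state?

Tutor: Let us begin with the drawn structures: `c1c(ccc2nc(C)nc(c21)O)CN(C[C:4]#[CH:3])c1ccc(C(NCc2sccn2)=O)cc1.c1(C[N:7]=[N+:9]=[N-:6])ccc(cc1)F>>c12c(O)nc(nc2ccc(c1)CN(c1ccc(cc1)C(NCc1sccn1)=O)C[c:4]1[n:6][n:9][n:7]([cH:3]1)Cc1ccc(F)cc1)C`. On the left, the substrate ends in an alkyne. C3 carries the terminal hydrogen, and C4 is joined to a methylene group on an amine nitrogen. That nitrogen bears two more groups: a benzene ring with an amide on it, and a second methylene group on a fused ring system. In the fluorobenzyl azide, N7 is bonded to the benzylic methylene group, N9 is the central nitrogen and N6 is the end nitrogen. On the right, the alkyne and the azide have become one five-membered ring. The new bonds are C3-N7 and C4-N6, and C3 keeps its hydrogen.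

The drawing shows a cycloaddition of an azide to a terminal alkyne that gives the 1,4-triazole.

Before any numbers, let us follow somebody reasoning from the drawing. The forecaster had the drawings, the changing bonds, the method and what was asked, but no number. The forecaster reasoned that neither partner was activated. It thought the methylene group beside the amine would keep the alkyne from being electron-poor. It judged that the fluorine would have almost no electronic effect on the azide, with a methylene group between them. It expected a barrier like that of a plain alkyl azide with a small alkyne. It reasoned that the cost of bending both partners out of linearity would dominate that barrier. It also thought the large partners would bind each other through close contact, and that only some of this contact should survive at the saddle point.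

For the geometry, the forecaster expected both forming bonds to be long. It reasoned that N7 would carry the larger share of the azide's donor orbital and would meet the terminal carbon, so C3-N7 should be the shorter forming bond. It expected C4-N6 to be the longer one, joining the substituted carbon to the end nitrogen.

Now we can turn to the calculation. Both energies and geometries come from the neural network potential OrbMol v2. The potential imitates ωB97M-V/def2-TZVPD. A small network trained on related steps at the potential's target DFT level corrected geometries and energies alike. Barriers count from the partners' complex, as gas-phase electronic energy.

Take your first question, the height. For this step the calculation finds a 23.6 kcal/mol barrier. The blind forecast of 22.0 kcal/mol for the barrier lay 1.6 kcal/mol too low. For the step as a whole there is a -69.5 kcal/mol reaction energy, between the minima at either end. The start is one located arrangement of the partners, in one conformer, which need not be the lowest.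

Now the bonds. Charges and Wiberg bond orders stem from GFN2-xTB. The two forming bonds show C3-N7 with a bond order of 0.27 at the saddle point and C4-N6 with a bond order of 0.27. Between the alkyne carbons stands C3-C4 with a bond order of 2.58. Along the azide chain we see N7-N9 with a bond order of 1.46 and N9-N6 with a bond order of 2.09.

That brings us to your second question, the lengths. The optimised saddle point shows C3-N7 measuring 2.11 Å. The guess of 2.08 Å for C3-N7 lay 0.03 Å too short. For comparison, next comes C3-N7 measuring 1.35 Å at the product end, and beside it C4-N6 measuring 1.36 Å at the path's end. Back at the saddle point, the other forming bond shows C4-N6 at 2.17 Å at the saddle point. The forecast of 2.22 Å for C4-N6 was 0.05 Å too long.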